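A: How high is the barrier in this molecule?

B: Let us begin with the drawing: `[cH:2]1ccc[c:6]([O:4]C)[c:1]1-[c:9]1[c:11]([Cl:3])nc(Cl)c(=O)[n:5]1-[c:10]1cccc[cH:8]1`. A benzene ring is joined through C1-C9 to a pyrazinone ring. That ring also carries a carbonyl group and a chlorine on its far side, and a phenyl ring hangs on N5. Every bond stays as drawn throughout.

A: Then what kind of motion are we following?

B: The motion is the passage of two joined aromatic rings through a common plane.

A: Where do the figures come from?

B: Coordinates and energies are those of a neural network potential named OrbMol v2.

A: Which groups flank the bond that turns?

B: Around C1-C9, C6 bears a methoxy group, C2 bears a hydrogen, C11 bears a chlorine and N5 bears an aryl ring.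

A: The drawing leaves the path open. Which atoms meet as the rings pass?

B: In the flat form C6 lines up with N5, and C2 with C11.

A: Does the phenyl ring stay still while this happens?

B: The group joined through N5-C10 turns as well.

A: How does the shape run along the path?

B: The twist of one ring against the other moves from about 70° through 13° at the top of the barrier to about 70°. At the top of the barrier the dihedral angle C6-C1-C9-C11 comes to 173°. C1-C9 comes to 1.50 Å at the top of the barrier, against 1.48 Å in the starting form and 1.48 Å in the final form.

A: Which atoms meet at the top?

B: On the edge where C6 faces N5, the closest contact at the top of the barrier is O4···C10 at 2.52 Å. On the edge where C2 faces C11, the closest contact at the top of the barrier is H2···Cl3 at 2.32 Å.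

A: What was that model built to follow?

B: The potential imitates ωB97M-V/def2-TZVPD.

A: Then what scale do we read the answer on?

B: Gas-phase electronic energy is meant, counted from the starting minimum. The path crosses a saddle point 28.3 kcal/mol above the start. A single initial conformer lies behind the barrier. The end lies at 0.0 kcal/mol against the start, which counts as level.

A: Which passage do these energies cover?

B: Only this passage was computed, not the one that brings C6 past C11.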